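Let us put on the board what the forecaster can see, and what not. It sees the drawn structures and the list of bonds that change. It sees no geometry of the saddle point, no bond order and no energy.

The reactant is `CC1NC1C1CO1`, or with labels `C[CH:4]1N[CH:8]1[CH:1]1[O:5][CH2:7]1`. We read two three-membered rings joined by one bond. One ring holds C4, the nitrogen and C8, with a methyl group on C4. The other ring holds C1, O5 and C7, and it is bonded to C8 through C1. On the product side we draw `C[CH:4]1[CH:1]=[CH:8]N1` and `[CH2:7]=[O:5]`. The ring product has four members: C4, the nitrogen, C8 and C1. The second product is built from O5 and C7.

So we can write out the bonds one by one. C1-C4 forms and closes the four-membered ring. C8-C4 breaks, which opens the nitrogen ring. C1-C7 breaks and C1-O5 breaks, which takes the oxygen ring apart. C1-C8 rises to a double bond in the ring product, and C7-O5 rises to a double bond in the carbonyl product.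

Now the forecaster's reasoning. The forecaster reasoned that breaking three ring bonds for one new carbon-carbon bond would be a heavy demand. The forecaster judged that the two products would not be strongly stabilised. It thought that the methyl group on C4 might help a developing radical-like character there, and that the nitrogen lone pair could help C8-C4 break by pushing toward C8. The forecaster concluded that neither would make the step cheap, and it expected the barrier to reflect that. On the look of the transition state the forecaster argued that four bonds would reorganise at once and that the new ring should close only as the old ones would open. The forecaster expected a central transition state. The forecaster pictured C1-C4 as a forming bond that would still be long. It expected C8-C4, the bond that breaks, to be stretched beyond a normal single bond but not gone.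

Now we turn to the saddle point itself. For the four bonds that form or break, the calculation gives 1.98 Å for C1-C4 and 1.84 Å for C8-C4 and 1.55 Å for C1-C7 and 2.11 Å for C1-O5 at the transition state. Setting the two bonds at C4 side by side: C8-C4 at the transition state, 1.84 Å, is shorter than C1-C4, 1.98 Å.

For the share of its change that each bond has made we need bond orders. A word on what these are: the bond orders are of Wiberg's kind, in the IAO basis and the charges are IAO charges, at B3LYP-D3(BJ)/def2-SVP on the data set's geometries. In the oxygen ring the calculation gives C1-O5 with a bond order of 0.32 at the transition state and C1-C7 with a bond order of 0.88. On how far each has come: C1-O5 has made 66% of its change in bond order, and C1-C7 has made 11% of its change in bond order. At C4 the calculation gives C1-C4 with a bond order of 0.46 and C8-C4 with a bond order of 0.43. In shares: C1-C4 has made 45% of its change in bond order, and C8-C4 has made 56% of its change in bond order. For the remaining two bonds on our list the calculation gives C1-C8 with a bond order of 1.19 and C7-O5 with a bond order of 1.18. As for charge, the calculation puts -0.61 e on O5 and -0.10 e on C1. Over the four bonds: on average the four forming and breaking bonds stand at 45% of their change in bond order, and the calculation gives a synchronicity of 0.75 at the transition state.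

What does all this cost? Before any energy goes on the board, the convention: what follows is electronic energy at B3LYP-D3/TZVP in the gas phase wherever nothing else is named, with each barrier counted from the reactant as the data set optimised it on its own. The saddle point and the energies, at B3LYP-D3/TZVP, come from the RGD1 data set, which assigned the saddle point to this reaction with a trained classifier and reports no path followed from it at a DFT level; ours, on the data set's geometries, are the bond orders and charges, at B3LYP-D3(BJ)/def2-SVP. The climb comes out as a barrier in electronic energy at B3LYP-D3/TZVP in the gas phase (above the reactant as the data set optimised it on its own) that comes to 65.7 kcal/mol. Between the two sides the calculation gives a reaction energy of 7.0 kcal/mol in electronic energy at B3LYP-D3/TZVP in the gas phase (between the molecules of the two sides, each as the data set optimised it on its own). For the way back it gives a 58.6 kcal/mol reverse barrier in electronic energy at B3LYP-D3/TZVP in the gas phase (above the separate products, each as the data set optimised it on its own).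

Now we go through the forecast item by item. On the barrier: the blind forecast of 64.0 kcal/mol for the barrier in electronic energy at B3LYP-D3/TZVP in the gas phase (above the reactant as the data set optimised it on its own) was 1.7 kcal/mol too low, which counts as a hit. On the position of the transition state: the blind forecast that the transition state would be central holds: this is a central transition state. On the forming bond: the blind forecast of 2.05 Å for C1-C4 at the transition state was 0.07 Å too long, which counts as a hit. On the breaking bond of the nitrogen ring: the forecast of 2.10 Å for C8-C4 was 0.26 Å too long.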